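The step under discussion is drawn as `Br[C:6]#[N+:2][O-:5].O=C1C=CC(=O)N1C[CH:8]=[CH2:4]>>O=C1C=CC(=O)N1C[C@H:8]1[C:6](Br)=[N:2][O:5][CH2:4]1`. On the left stands the nitrile oxide `Br[C:6]#[N+:2][O-:5]`, an open chain in which bromine sits on C6, C6 is triply bonded to N2, and N2 is singly bonded to O5. N2 carries the positive formal charge and O5 the negative one. Bromine is the one substituent on C6, which bears no hydrogen. The partner is the allyl maleimide `O=C1C=CC(=O)N1C[CH:8]=[CH2:4]`. Its ring has five atoms: the imide nitrogen, two carbonyl carbons and the two carbons of a ring double bond. The imide nitrogen carries a methylene group, and that group leads to C8, which holds one hydrogen and is double-bonded to C4, a methylene end. Of the two alkene carbons, then, C8 bears the substituent and C4 bears hydrogens alone.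

This partner has two carbon-carbon double bonds, and the drawn step engages the one between C8 and C4. The double bond in the maleimide ring stands unchanged in the product `O=C1C=CC(=O)N1C[C@H:8]1[C:6](Br)=[N:2][O:5][CH2:4]1`. Reading that product, C6 is bonded to C8 and O5 to C4, so the carbon end of the chain meets the substituted alkene carbon and the oxygen end meets the methylene end. C6-C8 and O5-C4 are the new bonds, and the product holds a new ring of five atoms: C6, N2, O5, C4 and C8. Bromine remains on C6, the formal charges are gone, and C8 is now a stereocentre, drawn with one configuration. At the saddle point, the calculation has the reacting atoms in a ring of five atoms.

Energies are electronic, at B3LYP-D3(BJ)/def2-SVP; the barrier is counted from the complex of the two partners; each number in a solvent rests on single points at the gas-phase geometries and is set against the gas phase; 0.5 kcal/mol or less counts as about the same. The calculation arrives at a barrier of 13.1 kcal/mol in the gas phase for this step. Acetonitrile leaves the barrier unchanged to the tenth of a kcal/mol in the conductor-like model and lowers it by 0.4 kcal/mol in SMD: both count as about the same as in the gas phase. Toluene leaves the barrier unchanged to the tenth of a kcal/mol in the conductor-like model and raises it by 0.1 kcal/mol in SMD: both count as about the same as in the gas phase. In the conductor-like model the barrier comes out about the same in acetonitrile and in toluene: 0.0 kcal/mol apart. Charges are IAO charges. The labelled atoms are, as drawn, C6, N2 and O5 of the nitrile oxide and C8 and C4 of the allyl group; at them C6-C8 and O5-C4 form, C6-N2 is a double bond in the product, and C8-C4 drops to a single bond. At the transition state the labelled atoms bear 0.23 e less charge, signs aside, than at the reactant end of the path. Of every 100 steps computed alike whose labelled atoms bear over 0.10 e less charge, signs aside, at the transition state, acetonitrile in the conductor-like model lowers the barrier in 31, leaves it about the same in 36 and raises it in 33: this step is one of the 36 with about the same barrier; in SMD acetonitrile leaves this step's barrier about the same.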